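All that lay in front of the forecaster were the drawn structures, the bonds that change and the question asked. Not one number from the calculation was on the desk. The reaction as drawn is `[CH:3]#[N+:9][NH-:2].CC(C)O[CH:7]=[C:4](C)C>>CC(C)O[C@H:7]1[NH:2][N:9]=[CH:3][C:4]1(C)C`. As drawn, from left to right, this step is a 1,3-dipolar cycloaddition of a nitrile imine to an alkene. Partner A is `[CH:3]#[N+:9][NH-:2]`, which bears N2, C3 and N9, and partner B is `C[C:4](C)=[CH:7]OC(C)C`, which bears C4 and C7.

A synthetic chemist starts by reading the drawing. C3 carries one hydrogen and is tied to N9 by a triple bond. N9 bears the positive charge and N2 the negative one. C7 carries the oxygen of the isopropyl ether, and C4 carries two methyl groups. Two bonds form, C3-C4 and N2-C7, while C3-N9 drops to a double bond and C4-C7 drops to a single bond. The product is a five-membered ring holding C3, C4, C7, N2 and N9.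

The forecaster reasoned that the oxygen on C7 pushed electron density onto C4 and made partner B rich in electrons. It thought that partner A would bend easily. The main contact should run from the filled pi orbital of partner B into the empty orbital of partner A. The forecaster judged that the two partners were well matched for a fast reaction. The forecaster concluded that the biggest lobes of those orbitals sat on C4 and C3, so C3-C4 should be the further along and N2-C7 should trail it. The two methyl groups on C4 were expected to hamper C3 on its way in. The forecaster reasoned that the step should release a great deal of energy; that should place the transition state early with both forming bonds still long. The forecaster guessed a height for the barrier and a length for each forming bond, with C3-C4 expected to be the shorter.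

Now the optimised structure. At the transition state the reacting atoms form a ring of five atoms. This structure carries a single imaginary frequency of 311i cm-1.

Start with the link between the two carbons. The calculation has C3-C4 measuring 2.14 Å at the transition state; the forecast of 2.25 Å for C3-C4 proved 0.11 Å too long, which counts as a hit. The finished ring then has C3-C4 measuring 1.52 Å at the product end of the path.

The link from nitrogen to carbon is the other one to look at. Here the optimised geometry has N2-C7 measuring 2.71 Å at the transition state; the forecast of 2.45 Å for N2-C7 proved 0.26 Å too short. The finished ring has N2-C7 measuring 1.46 Å at the product end of the path.

Distances are one reading of a saddle point, and bond orders are another. By bond order is meant the Wiberg bond order in the IAO basis, by charge the IAO charge, at B3LYP-D3(BJ)/def2-SVP. The new links show a C3-C4 bond order of 0.32 at the transition state and an N2-C7 bond order of 0.14. The bonds already present in the partners show a C3-N9 bond order of 2.02, a C4-C7 bond order of 1.49 and an N9-N2 bond order of 1.45. The two forming bonds have made 24% of their change in bond order on average. The blind forecast that the transition state would be early holds: this is an early transition state. As for the course of the path, the path runs in one stage, and along the path C3-C4 changes before N2-C7.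

Then there is the traffic of electrons between the partners. At this geometry, partner B has given up 0.18 e of charge at the transition state, and partner A has taken up 0.18 e of charge at the transition state.

That leaves the energy bill. What follows is electronic energy at ωB97M-V/def2-TZVP on geometries from B3LYP-D3(BJ)/def2-SVP in the gas phase, with each barrier counted from the complex of the two partners, wherever nothing else is named. The saddle point can be split into distortion and interaction: the 14.6 kcal/mol of electronic energy to distort partner A, the 6.8 kcal/mol of electronic energy to distort partner B and the electronic interaction energy of -16.7 kcal/mol between them add up to the barrier of 4.7 kcal/mol in electronic energy above the separated molecules at B3LYP-D3(BJ)/def2-SVP in the gas phase. The closed ring comes with a reaction energy that comes to -62.9 kcal/mol in electronic energy between the minima at the two ends of the path at ωB97M-V/def2-TZVP//B3LYP-D3(BJ)/def2-SVP in the gas phase. For the climb itself the calculation gives a barrier of 14.6 kcal/mol in electronic energy above the complex of the two partners at ωB97M-V/def2-TZVP//B3LYP-D3(BJ)/def2-SVP in the gas phase; the blind forecast of 9.0 kcal/mol for the barrier in electronic energy above the complex of the two partners at ωB97M-V/def2-TZVP//B3LYP-D3(BJ)/def2-SVP in the gas phase proved 5.6 kcal/mol too low.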